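`[H]/[N:9]=[C:6](/C)[C:7](=[O:8])[NH:5]O`

I start with the ring. Four atoms carry the whole event: N5, C7, C6 and N9. In the reactant `[H]/[N:9]=[C:6](/C)[C:7](=[O:8])[NH:5]O` three of the ring's edges already exist. N5 is bonded to C7, C7 to C6, and C6 to N9. The fourth edge, between N5 and N9, is open.

Now the groups. N5 bears a hydroxyl group and one hydrogen. C7 is the carbonyl carbon, with O8 on it. C6 bears a methyl group and is double-bonded to N9. N9 carries one hydrogen.

Now the product, `C[C:6]([NH:9][NH:5]O)=[C:7]=[O:8]`. N5 has left C7 and sits on N9. So N5-N9 forms. And N5-C7 breaks. C7-C6 rises to a double bond. C6-N9 drops to a single bond. C7 ends with two double bonds, one to C6 and one to O8. I commit to that list. The nitrogen with the hydroxyl group moves from the carbonyl carbon to the imine nitrogen, across a ring of four atoms.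

What is open? Where on the path does the transition state lie? How high is it? Do the two bonds at N5 change together, or one after the other? And where do the atoms stand at the end of the stretch?

I need conventions before any number. For the energies, the level is B3LYP-D3(BJ)/def2-SVP in the gas phase and the energies are given in electronic energy, unless something else is named; a barrier is counted from the minimum at the reactant end of the path. For the bonds, by bond order is meant the Wiberg bond order in the IAO basis.

Where is the transition state? In the calculation, the transition state comes at 35% of the stretch of the path in which the bonds change. I go to that place and look at N5, which has two partners there. The calculation finds that 35% into the stretch of the path in which the bonds change, the electronic energy at B3LYP-D3(BJ)/def2-SVP in the gas phase stands at 77.8 kcal/mol above the minimum at the reactant end of the path; N5-N9 is 1.79 Å long (bond order 0.65), N5-C7 is 1.58 Å long (0.77).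

The height comes next. For the path itself the calculation gives a barrier of 77.8 kcal/mol in electronic energy above the minimum at the reactant end of the path at B3LYP-D3(BJ)/def2-SVP in the gas phase. A second look at the same geometry gives a barrier of 80.9 kcal/mol in electronic energy above the minimum at the reactant end of the path at ωB97M-V/def2-TZVP//B3LYP-D3(BJ)/def2-SVP in the gas phase.

Now the question of sequence. N5 holds on to one atom and reaches for another. As the calculation has it, along the path N5-N9 changes before N5-C7.

One thing is left. I move on to the product end and look at the same two distances around N5, and at the energy that remains. There the calculation finds that 100% into the stretch of the path in which the bonds change, the electronic energy at B3LYP-D3(BJ)/def2-SVP in the gas phase stands at 53.1 kcal/mol above the minimum at the reactant end of the path; N5-N9 is 1.44 Å long (bond order 1.01), N5-C7 is 2.28 Å long (0.09).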